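Note to self, groups at the reacting atoms first, as drawn in `C[C:7]#[CH:2].C1CC1[S:6][OH:5]>>C/[CH:7]=[CH:2]/[S@:6](C1CC1)=[O:5]`: a methyl group sits on C7 of the alkyne `[CH:2]#[C:7]C`, and the other alkyne carbon, C2, carries one hydrogen. In the sulfenic acid `[OH:5][S:6]C1CC1`, a three-membered carbon ring sits on S6, and O5 on S6 carries H5. As drawn, from left to right, this step is a syn addition of a sulfenic acid to an alkyne over five centres, giving the vinyl sulfoxide. On the acid side, O5-H5 breaks. C7-H5 forms, so H5 lands on the carbon with the methyl group. C2-S6 is the other new bond, and it ties the sulfur to the terminal alkyne carbon. C7-C2, triple in the alkyne, is drawn double in the product `C/[CH:7]=[CH:2]/[S@@:6](=[O:5])C1CC1`. New there: C7 bears the former H5, C2 bears S6, and S6 has three neighbours, namely the ring, C2 and O5, now a doubly bonded oxygen with no hydrogen. In the steps of this class two molecules meet at the saddle point; either barrier is a height above the separated molecules; energies, harmonic frequencies and geometries are from B3LYP-D3(BJ)/def2-SVP, gas phase. A barrier with zero-point energy is the electronic barrier plus the change in the energy that vibrations retain at absolute zero. A correction of -1.2 kcal/mol leads from this step's barrier of 11.8 kcal/mol in electronic energy to 10.6 kcal/mol with zero-point energy. A median correction of -1.3 kcal/mol comes from 338 counted steps of the class; the range -1.6 kcal/mol to -0.7 kcal/mol covers four of five; the step told here lies inside that range. The class's lesson for a further step: electronic barrier less 1.3 kcal/mol for the barrier with zero-point energy; a margin of 0.6 kcal/mol covered at least four in five counted steps. Checked on this step itself: 10.5 kcal/mol from the rule, 10.6 kcal/mol from the calculation, a distance of 0.1 kcal/mol, inside the margin. B3LYP-D3(BJ)/def2-SVP puts this step's electronic barrier too low: on the same geometries ωB97M-V/def2-TZVP gives 19.0 kcal/mol.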